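Two bonds have to break in `CO[C:9]1=[CH:7][C@H:8](c2ccccc2)[N:2]=[N:4][CH2:1]1>>CO[C:9](/[CH:7]=[CH:8]/c1ccccc1)=[CH2:1].[N:2]#[N:4]`: C8-N2 and C1-N4, and the drawing shows no new bond between atoms that were apart. The six-membered ring of the reactant runs C9, C7, C8, N2, N4, C1, with the methoxy group on C9 and the phenyl group on C8. The two breaking bonds tie the nitrogen pair to the carbon framework, one at each end. Once they are gone, the ring is open, N2 and N4 leave as a molecule of their own, and the four carbons C1, C9, C7 and C8 remain as an open chain. The other bonds are redrawn in the same step: C7-C9 drops to a single bond, C8-C7 and C9-C1 each rise to a double bond, and N4-N2 becomes the triple bond of the departing molecule. The step drawn here, read from left to right, is a retro-Diels-Alder loss of dinitrogen from a 3,6-dihydropyridazine to a diene.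

How high is the saddle point between these structures, and how much does that number depend on the level at which it is evaluated? What reaction energy does each level give? The saddle point and the minima on both sides were optimised at B3LYP-D3(BJ)/def2-SVP, and every other level in this discussion is a single point on those structures. Throughout, the level is B3LYP-D3(BJ)/def2-SVP in the gas phase, the energies are given in electronic energy and a barrier is counted from the reactant at its lowest located minimum, unless something else is named.

The geometry's own level supplies the reference, an 8.3 kcal/mol barrier at B3LYP-D3(BJ)/def2-SVP in the gas phase, in electronic energy, above the reactant at its lowest located minimum. The first single point leaves the dispersion term out of the energy and comes to an 8.2 kcal/mol barrier at B3LYP/def2-SVP//B3LYP-D3(BJ)/def2-SVP in the gas phase, in electronic energy, above the reactant at its lowest located minimum. Two single points then share a new functional and differ in basis set. The first of this pair carries an 11.7 kcal/mol barrier at M06-2X/6-311+G(d,p)//B3LYP-D3(BJ)/def2-SVP in the gas phase, in electronic energy, above the reactant at its lowest located minimum. The second carries an 11.6 kcal/mol barrier at M06-2X/def2-TZVP//B3LYP-D3(BJ)/def2-SVP in the gas phase, in electronic energy, above the reactant at its lowest located minimum. Two other functionals remain, each paired with the basis set of that second single point. One of them yields a 10.8 kcal/mol barrier at PBE0-D3(BJ)/def2-TZVP//B3LYP-D3(BJ)/def2-SVP in the gas phase, in electronic energy, above the reactant at its lowest located minimum. The other yields a 12.9 kcal/mol barrier at ωB97M-V/def2-TZVP//B3LYP-D3(BJ)/def2-SVP in the gas phase, in electronic energy, above the reactant at its lowest located minimum.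

The other side of the step is the pair `C=C(/C=C/c1ccccc1)OC` and `N#N`, and the same levels can be taken there in the same order. The geometry's own level places this pair at a reaction energy of -37.9 kcal/mol at B3LYP-D3(BJ)/def2-SVP in the gas phase, in electronic energy, between the separate, relaxed molecules of the two sides. The single point that leaves the dispersion term out comes to a reaction energy of -43.0 kcal/mol at B3LYP/def2-SVP//B3LYP-D3(BJ)/def2-SVP in the gas phase, in electronic energy, between the separate, relaxed molecules of the two sides. The two single points that share a functional come next, the first with a reaction energy of -40.6 kcal/mol at M06-2X/6-311+G(d,p)//B3LYP-D3(BJ)/def2-SVP in the gas phase, in electronic energy, between the separate, relaxed molecules of the two sides. The second has a reaction energy of -42.5 kcal/mol at M06-2X/def2-TZVP//B3LYP-D3(BJ)/def2-SVP in the gas phase, in electronic energy, between the separate, relaxed molecules of the two sides. One of the two remaining functionals yields a reaction energy of -33.9 kcal/mol at PBE0-D3(BJ)/def2-TZVP//B3LYP-D3(BJ)/def2-SVP in the gas phase, in electronic energy, between the separate, relaxed molecules of the two sides. The other yields a reaction energy of -40.4 kcal/mol at ωB97M-V/def2-TZVP//B3LYP-D3(BJ)/def2-SVP in the gas phase, in electronic energy, between the separate, relaxed molecules of the two sides.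

What is each shift of the barrier against the geometry's own level? The dispersion term comes up for inspection at the start of the series. At B3LYP-D3(BJ)/def2-SVP, in electronic energy, the D3(BJ) dispersion term moves the barrier, counted from the reactant at its lowest located minimum, by 0.1 kcal/mol: the two values count as about the same. The two single points with the shared functional are the next to consider. For the first of them, in electronic energy in the gas phase, the change from B3LYP-D3(BJ)/def2-SVP to M06-2X/6-311+G(d,p)//B3LYP-D3(BJ)/def2-SVP raises the barrier, counted from the reactant at its lowest located minimum, by 3.4 kcal/mol. For the second, in electronic energy in the gas phase, the change from B3LYP-D3(BJ)/def2-SVP to M06-2X/def2-TZVP//B3LYP-D3(BJ)/def2-SVP raises the barrier, counted from the reactant at its lowest located minimum, by 3.3 kcal/mol. The two remaining functionals close the series. In electronic energy in the gas phase, the change from B3LYP-D3(BJ)/def2-SVP to PBE0-D3(BJ)/def2-TZVP//B3LYP-D3(BJ)/def2-SVP raises the barrier, counted from the reactant at its lowest located minimum, by 2.5 kcal/mol. In electronic energy in the gas phase, the change from B3LYP-D3(BJ)/def2-SVP to ωB97M-V/def2-TZVP//B3LYP-D3(BJ)/def2-SVP raises the barrier, counted from the reactant at its lowest located minimum, by 4.6 kcal/mol.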